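`[n:6]1(-[c:8]2[c:1](Cl)ccc[c:3]2[Cl:7])[n:4]nn[c:2]1[S:5]CC(Nc1c([N+](=O)[O-])cccc1)=O`
`c1(-c2nnc(s2)Nc2c(F)cccc2)c(=O)c[c:17]([n:14]([n:16]1)-[c:13]1[c:15]([Cl:11])ccc[c:12]1[Cl:9])[CH3:10]`

The moving part is a single bond with a ring nitrogen at one end and a benzene carbon at the other: N6-C8 in `[n:6]1(-[c:8]2[c:1](Cl)ccc[c:3]2[Cl:7])[n:4]nn[c:2]1[S:5]CC(Nc1c([N+](=O)[O-])cccc1)=O`, case A, and N14-C13 in `c1(-c2nnc(s2)Nc2c(F)cccc2)c(=O)c[c:17]([n:14]([n:16]1)-[c:13]1[c:15]([Cl:11])ccc[c:12]1[Cl:9])[CH3:10]`, case B. The step, each time, is the passage of two linked aromatic rings through one plane. In case A, N6 belongs to a five-membered tetrazole ring, where it is bonded to C2 and N4. In case B, N14 belongs to a six-membered pyridazinone ring, where it is bonded to C17 and N16, and the ring carbonyl group stands opposite N14. OrbMol v2 (a neural network potential) gave both energies and geometries. Each axis carries a benzene ring with the same pattern, whereas the nitrogen ring differs in size and in the group it carries beside the axis. Of the four atoms beside the axis of case A, C2 bears a sulfur substituent, N4 is bare, C1 bears a chlorine and C3 bears a chlorine. Around N14-C13 of case B, C17 bears a methyl group, N16 is bare, C15 bears a chlorine and C12 bears a chlorine. The potential was trained to match ωB97M-V/def2-TZVPD. Going through the plane brings C2 of case A past C3 and N4 past C1. In the flat form of case B C17 lines up with C12, and N16 with C15. Gas-phase electronic energy is meant, counted from the first minimum. The rotation meets a barrier of 27.8 kcal/mol for case A. One starting conformer of each molecule was followed. The twist about N6-C8 of case A moves from about 75° through 5° at the top of the barrier to about 80°. S5-C2 of case A turns as well on the way. Where C2 of case A passes C3, S5···Cl7 closes to 2.88 Å at the top of the barrier. The step of case A ends 2.0 kcal/mol above its start. Each molecule has one computed transition state here, and more may exist. The same motion in the second drawing costs a 42.6 kcal/mol barrier for case B. At the top of the barrier the angle between the two ring planes of case B comes to 17°; it is about 90° in the starting form and about 85° in the final form. The dihedral angle C17-N14-C13-C15 of case B measures 164° at the top of the barrier. On the edge where C17 of case B faces C12, the closest contact at the top of the barrier is H10···Cl9 at 2.56 Å. At the top of the barrier, where N16 of case B meets C15, N16···Cl11 is down to 2.66 Å. At the top of the barrier N14-C13 of case B comes to 1.45 Å; it is 1.43 Å in the starting form and 1.43 Å in the final form. The angle N14-C13-C15 of case B is 120° in the starting form, 118° at the top of the barrier and 120° in the final form. The end of case B lies at 0.1 kcal/mol against the start, which counts as level. From case A to case B the barrier goes up by 14.8 kcal/mol. Away from the axis, S5 of case A leads through a methylene group to an amide whose nitrogen bears a nitrophenyl ring. The ring carbon bonded to N16 in case B holds a thiadiazole ring, which in turn bears an anilino group with fluorine on the carbon beside the amine carbon. The molecules differ in more than the groups next to the axis.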